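In `COC(=O)C[S@:4](=[O:1])[S:9][CH3:7]>>COC(=O)C[S:4][OH:1].[S:9]=[CH2:7]`, S4 carries three groups on the left side: the doubly bonded oxygen O1, the sulfur S9, and a methylene carbon that leads on to a methyl ester. The step drawn here, read from left to right, is a syn elimination of a thiosulfinate over five centres, giving a thiocarbonyl compound and a sulfenic acid. S9 bears the methyl carbon C7, and H7 is one of the three hydrogens on C7. The reactant `COC(=O)C[S@:4](=[O:1])[S:9][CH3:7]` is one molecule, with S4 drawn as a stereocentre. The product side has two molecules: the sulfenic acid `COC(=O)C[S:4][OH:1]` and the thiocarbonyl compound `[CH2:7]=[S:9]`, which is made up of C7, S9 and two hydrogens. H7 passes from C7 to O1, so the H7-O1 bond is new and the H7-C7 bond is gone. The S9-S4 bond breaks. S4-O1 drops to a single bond, and C7-S9 rises to a double bond. In the sulfenic acid, S4 has two neighbours, the methylene carbon and O1, and it is drawn with no stereocentre.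

All energies are electronic energies in the gas phase; reaction energies are differences between the separate, relaxed molecules of the two sides; one set of geometries, optimised at B3LYP-D3(BJ)/def2-SVP, serves both levels. From B3LYP-D3(BJ)/def2-SVP to B3LYP-D3(BJ)/def2-TZVP this step's reaction energy goes from 18.4 kcal/mol to 26.1 kcal/mol, a shift of +7.7 kcal/mol. Among the 96 steps counted for this class, the median shift is +7.0 kcal/mol and eight of ten fall between +5.5 kcal/mol and +8.2 kcal/mol; among those counted, this step lies inside that span. For a further step of this class, the reaction energy at B3LYP-D3(BJ)/def2-TZVP is estimated as the one at B3LYP-D3(BJ)/def2-SVP plus 7.0 kcal/mol; 1.5 kcal/mol is the margin, as far as that span reaches from the median; the margin tells how well the one level can stand in for the other in this class, not how accurate either is. Worked on this step, 18.4 kcal/mol plus 7.0 kcal/mol makes 25.4 kcal/mol, against 26.1 kcal/mol at B3LYP-D3(BJ)/def2-TZVP; the difference, 0.7 kcal/mol, is inside the margin; taken over unchanged, the value at B3LYP-D3(BJ)/def2-SVP would lie 7.7 kcal/mol from the one at B3LYP-D3(BJ)/def2-TZVP.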